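How far can the median of a class stand in for one of its members? One reaction serves as the test, and its structures come before its numbers.

What do the drawings tell? The reactant `N[CH:5]([C:9](=O)C[CH:6]=[O:7])[NH2:1]` carries two amino groups on C5, a ketone carbon C9 next to it, then a methylene group and the aldehyde C6 with its oxygen O7. The products are `[H]/[N:1]=[CH:5]/N` and `O=[C:9]1C[CH:6]1[OH:7]`. The bond C5-C9 breaks and so the chain falls into two molecules. The bond C9-C6 forms and closes a ring of three carbon atoms in the second product. The hydrogen H1 changes its place: N1-H1 breaks and O7-H1 forms. In the drawings C5-N1 rises to a double bond, and C6-O7 drops to a single bond. At the transition state the reacting atoms form a ring of six atoms.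

To which class does this belong, and over what are its numbers counted? What makes these reactions one class: C9-C6 and O7-H1 form, C5-C9 and N1-H1 break, and C5-N1 and C6-O7 change their bond order; one reactant molecule; the RGD1 data set, computed anew at B3LYP-D3(BJ)/def2-SVP. Nothing else is shared by rule. The numbers of the class are counted over 47 of the reactions of this class from the RGD1 data set that we have computed anew, each with a path of our own that joins its two ends.

What lengths does the class offer for the breaking bonds? The saddle points counted there show a median C5-C9 length of 2.38 Å at the transition states of the class and a 90th-percentile C5-C9 length of 2.52 Å. For the bond from nitrogen to hydrogen there is a median N1-H1 length of 1.08 Å. For the closing carbon-carbon bond the upper end is a 90th-percentile C9-C6 length of 2.19 Å.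

What does the card say for this one reaction, and what does the optimised saddle point have? For the two breaking bonds, the class card's estimate of 2.39 Å for C5-C9 at the transition state, made without this reaction, came out 0.01 Å too long, and the class card's estimate of 1.08 Å for N1-H1 at the transition state, made without this reaction, came out exactly right. For the two forming bonds, the class card's estimate of 1.99 Å for C9-C6 at the transition state, made without this reaction, came out 0.27 Å too long, and the class card's estimate of 1.57 Å for O7-H1 at the transition state, made without this reaction, came out 0.03 Å too long. The saddle point itself has C9-C6 at 1.72 Å and O7-H1 at 1.54 Å and C5-C9 at 2.38 Å and N1-H1 at 1.08 Å at the transition state.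

How far has each bond come at that point? One convention is needed: the bond orders are of Wiberg's kind, in the IAO basis, at B3LYP-D3(BJ)/def2-SVP. Among the carbon and hydrogen events, C9-C6 is further along than O7-H1 at the transition state, and at the transition state, N1-H1 is less advanced than C5-C9. For the two bonds of the moving hydrogen, at the transition state, N1-H1 and O7-H1 are about equally far along. As for the place on the path, the saddle point is central.

Now the energies, and with them a second convention: unless something else is named, an energy here is an electronic energy at ωB97M-V/def2-TZVP on geometries from B3LYP-D3(BJ)/def2-SVP in the gas phase, and a barrier is counted from the minimum at the reactant end of the path.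

Where does the anchor lie? The class has a median barrier of the class of 69.4 kcal/mol in electronic energy above the minimum at the reactant end of the path. Its upper end is marked by a 90th-percentile barrier of the class of 89.9 kcal/mol.

What does the card make of that for this reaction? In the test, the class card's estimate of 69.5 kcal/mol for the barrier in electronic energy above the minimum at the reactant end of the path at ωB97M-V/def2-TZVP//B3LYP-D3(BJ)/def2-SVP in the gas phase, made without this reaction, came out 5.0 kcal/mol too high. How well does such a value do over the reactions counted? The count yields a mean absolute error of 12.1 kcal/mol for the card's own estimate of the barrier in electronic energy (the median of the other members), each member left out in turn.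

And what comes out for the reaction itself? Its own path has a barrier of 64.5 kcal/mol in electronic energy above the minimum at the reactant end of the path at ωB97M-V/def2-TZVP//B3LYP-D3(BJ)/def2-SVP in the gas phase. From end to end the calculation finds a reaction energy of 28.7 kcal/mol in electronic energy between the minima at the two ends of the path at ωB97M-V/def2-TZVP//B3LYP-D3(BJ)/def2-SVP in the gas phase.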